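`C/[N+:1]([CH2-:7])=[CH:6]\C#N.CC(C)(C)[CH:3]=[CH2:8]>>CC(C)(C)[C@@H:3]1[CH2:7][N:1](C)[C@H:6](C#N)[CH2:8]1`

`C/[N+:1]([CH2-:7])=[CH:6]\C#N.FC(F)(F)[CH:3]=[CH2:8]>>C[N:1]1[CH2:7][C@H:3](C(F)(F)F)[CH2:8][C@@H:6]1C#N`

The two reactions shown share their class: either one, taken from left to right as drawn, is a 1,3-dipolar cycloaddition of an azomethine ylide to an alkene.

The tert-butyl member and the trifluoromethyl member start from the same azomethine ylide, with a methyl group on N1, a methylene end at C7 and a cyano group on C6. Each ylide has an alkene as its partner on the left-hand side, with C3 double-bonded to the methylene carbon C8. On the right-hand side of each reaction stands one neutral molecule, a five-membered ring that runs N1, C7, C3, C8, C6 and back to N1. The ylide brings three ring atoms, C7, N1 and C6, and the alkene brings two, C3 and C8. Two new bonds close the ring: C6-C8 forms and C7-C3 forms. C8-C3 drops to a single bond. The carbon-nitrogen double bond at C6 is gone, with a single bond in its place, and the formal charges on N1 and C7 are gone too. The one group that changes is the group on C3: tert-butyl in the tert-butyl member, trifluoromethyl in the trifluoromethyl member. On the left-hand side it sits on the alkene carbon C3, on the right-hand side on the ring carbon C3. On both sides, it stands directly on an atom whose bonds change.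

The structures of reactants and products were optimised once, at B3LYP-D3(BJ)/def2-SVP, and their harmonic frequencies come from that level too; lower means further towards the negative; at 1.0 kcal/mol or less apart, two reaction energies are too close to call; the four reaction energies are computed at B3LYP-D3(BJ)/def2-SVP for the gas phase; right-hand side less left-hand side, taken between the separate, relaxed molecules of the two sides: that is either member's reaction energy; in the zero-point-corrected energy each molecule's electronic energy is raised by the zero-point energy of its harmonic vibrations.

The tert-butyl member has a reaction energy of -57.8 kcal/mol in electronic energy, the trifluoromethyl member one of -59.9 kcal/mol: the trifluoromethyl member is lower in reaction energy by 2.1 kcal/mol.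

The reaction energies in the zero-point-corrected energy are -52.4 kcal/mol (the tert-butyl member) and -54.7 kcal/mol (the trifluoromethyl member); the difference comes to 2.3 kcal/mol, and the lower value belongs to the trifluoromethyl member.

Subtracting the tert-butyl member's reaction energy from the trifluoromethyl member's gives the energy of a formal exchange: the trifluoromethyl member's reaction forwards, the tert-butyl member's backwards.

The step from electronic energy to the zero-point-corrected energy changes the reaction energy of the tert-butyl member by +5.4 kcal/mol and that of the trifluoromethyl member by +5.2 kcal/mol; the difference reads -2.1 kcal/mol in electronic energy and -2.3 kcal/mol in the zero-point-corrected energy and so changes by 0.2 kcal/mol.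

From 354 reactions of this class 381 pairs were formed and counted: the median sizes are 5.2 kcal/mol for the shift of a reaction energy and 0.3 kcal/mol for the change of a difference; in eight pairs out of ten the change stays at 0.6 kcal/mol or less; of 298 pairs with a lower member in electronic energy, that member is still the lower in the zero-point-corrected energy in 289, the other one in none, and the call is too close in 9; this pair was itself counted.

For one more pair from the class, the difference in electronic energy is kept as the estimate in the zero-point-corrected energy, with 0.6 kcal/mol either way covering eight cases out of ten; the lower member stays the lower in 289 of 298 pairs that can be ranked; for a single reaction energy the median shift is 5.2 kcal/mol, two times the difference's 0.3 kcal/mol or more; what is measured is the change of the kind of energy, not the error of the harmonic treatment.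

The rule, applied to this pair, misses by 0.2 kcal/mol, within the 0.6 kcal/mol allowed; the ranking is the same both times: the trifluoromethyl member lies lower in electronic energy and in the zero-point-corrected energy.

How often such an estimate holds was counted on some computed cases of the class; for further cases it may hold less often.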